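On seeing the structures, the forecaster thought of the methylthio group on the alkene. I set the step down before going on: `Clc1ccccc1/[CH:8]=[S+:9]/[O-:1].CS[CH:4]=[CH2:3]>>CS[C@H:4]1[C@@H:8](c2ccccc2Cl)[S:9][O:1][CH2:3]1`.

The step drawn here, read from left to right, is a 1,3-dipolar cycloaddition of a sulfine (a thiocarbonyl oxide) to an alkene.

Partner A is `[O-:1]/[S+:9]=[CH:8]/c1ccccc1Cl`, which bears O1, C8 and S9, and partner B is `[CH2:3]=[CH:4]SC`, which bears C3 and C4.

I read the drawing atom by atom. S9 sits between C8 and O1. S9 carries the formal plus charge and O1 carries the formal minus charge. C8 bears one hydrogen and the chlorinated aryl ring. C4 bears the methylthio group, and C3 is the methylene end of the alkene. Two bonds form, C8-C4 and O1-C3. C8-S9 drops to a single bond. C4-C3 drops to a single bond. The product ring holds five atoms: C3, C4, C8, S9 and O1. I note that much and commit to it.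

Now the forecast, in its own order. The forecaster reasoned that the methylthio group would stabilise positive charge building on C4. It reasoned that C3 should approach the negative O1 while C4 would trail. The forecaster argued that the aryl ring on C8 would hinder close approach to C4. It expected O1-C3 to be the shorter contact and C8-C4 the longer one. A preformed complex should already hold part of the attraction, and closing the two partners into a cyclic array should add a cost. The forecaster judged the barrier from those two terms. The forecaster pictured one bond well formed and the other hardly begun, and it concluded that the transition state would be central.

I turn to the calculation and take one question at a time. Is there one saddle point to talk about? The optimised structure carries a single imaginary frequency of 459i cm-1. The path has a single stage. The approach in this structure is endo.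

I start with the carbon-carbon contact. The saddle point has a C8-C4 distance of 2.34 Å at the transition state. The forecast of 2.55 Å for C8-C4 was 0.21 Å too long.

I move to the oxygen end of the dipole. The same structure has an O1-C3 distance of 1.98 Å. The forecast of 2.05 Å for O1-C3 was 0.07 Å too long, which counts as a hit.

I want the finished ring for scale. The ring closes with a C8-C4 distance of 1.56 Å at the product end of the path and an O1-C3 distance of 1.42 Å.

Lengths alone leave me short of a position on the path, so I switch to bond orders. One definition comes here: by bond order is meant the Wiberg bond order in the IAO basis, by charge the IAO charge, at B3LYP-D3(BJ)/def2-SVP. The two new bonds show C8-C4 with a bond order of 0.31 at the transition state and O1-C3 with a bond order of 0.43. The three bonds of the old framework stand as C8-S9 with a bond order of 1.24, C4-C3 with a bond order of 1.46 and O1-S9 with a bond order of 1.10.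

How far have the new bonds come? C8-C4 has covered 32% of the way to its product bond order. O1-C3 has covered 44% of the way to its product bond order. On average the two forming bonds stand at 38% of their change in bond order. The blind forecast that the transition state would be central does not hold: the transition state is early.

I need energies from here on, so I fix the convention. Energies are given in free energy (low modes after Grimme, 1 M) at ωB97M-V/def2-TZVP//B3LYP-D3(BJ)/def2-SVP in the gas phase, unless something else is named, and a barrier is counted from the complex of the two partners.

Which way do the electrons go? I compare the frontier orbitals of the two partners. The gap from the HOMO of partner B to the LUMO of partner A at B3LYP-D3(BJ)/def2-SVP, 3.0 eV, is smaller than the gap from the HOMO of partner A to the LUMO of partner B at B3LYP-D3(BJ)/def2-SVP, 6.5 eV. Then the charge itself: partner B has given up 0.16 e of charge at the transition state, and partner A has taken up 0.16 e of charge at the transition state.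

Next I price the deformation of each partner. The electronic distortion energy of partner A at B3LYP-D3(BJ)/def2-SVP in the gas phase, 13.0 kcal/mol, is larger than that of partner B, 8.4 kcal/mol. Against that bill stands an electronic interaction energy of -17.1 kcal/mol between the two distorted partners at the transition state at B3LYP-D3(BJ)/def2-SVP in the gas phase. The 13.0 kcal/mol of electronic energy to distort partner A, the 8.4 kcal/mol of electronic energy to distort partner B and the electronic interaction energy of -17.1 kcal/mol between them add up to the barrier of 4.3 kcal/mol in electronic energy above the separated molecules at B3LYP-D3(BJ)/def2-SVP in the gas phase.

I look across the whole step once. From end to end I get a reaction energy of -21.8 kcal/mol in free energy (low modes after Grimme, 1 M) between the minima at the two ends of the path at ωB97M-V/def2-TZVP//B3LYP-D3(BJ)/def2-SVP in the gas phase.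

One question is left, the height of the climb from the complex. The calculation gives a 26.4 kcal/mol barrier in free energy (low modes after Grimme, 1 M) above the complex of the two partners at ωB97M-V/def2-TZVP//B3LYP-D3(BJ)/def2-SVP in the gas phase. The blind forecast of 22.0 kcal/mol for the barrier in free energy (low modes after Grimme, 1 M) above the complex of the two partners at ωB97M-V/def2-TZVP//B3LYP-D3(BJ)/def2-SVP in the gas phase was 4.4 kcal/mol too low.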